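Question: for the step `C/[N:7]=[N+:4](\C)[N-:8]C1CC1.C1C[CH:2]=[CH:9]O1>>C[N:7]1[N:4](C)[N:8](C2CC2)[C@@H:9]2OCC[C@H:2]12`, how high is the free-energy barrier, and how far have the two new bonds come at the transition state?

The forecaster saw only the structures and the bonds that change, along with the level and the medium, and it saw no number of the calculation. As drawn, from left to right, this step is a 1,3-dipolar cycloaddition of an azimine to an alkene. Partner A is `C/[N:7]=[N+:4](\C)[N-:8]C1CC1`, which bears N4, N7 and N8, and partner B is `[CH:2]1=[CH:9]OCC1`, which bears C2 and C9. Partner A is an open chain of three nitrogens: N4 stands in the middle, carries a methyl group and bears the formal positive charge, N7 carries a methyl group and is double-bonded to N4, and N8 carries a cyclopropyl group and bears the formal negative charge. Partner B is a five-membered ring with one oxygen, and its double bond joins C2 to C9, with C9 bonded to the oxygen. Two bonds form, N7-C2 and N8-C9, while N7-N4 and C2-C9 each drop to a single bond. The product therefore holds a five-membered ring of three nitrogens and two carbons, fused to the oxygen ring.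

From these structures the forecaster reasoned that the ring oxygen would polarise partner B. It reasoned that C2 would carry the nucleophilic character and that C9 would be the site receiving a nucleophile. The forecaster thought that the formal negative charge should make N8 the nucleophilic end of partner A. It judged that N7 should be the more electrophilic end. The forecaster expected N8-C9 to be the shorter bond at the transition state and N7-C2 to be clearly the longer one. The forecaster argued that the oxygen should raise the energy of the alkene's filled orbital and help the interaction with N7. It expected the entropy of bringing two molecules together to add to the electronic barrier. The forecaster inferred a value for the free-energy barrier from these points. It pictured a transition state central in character, with one bond fairly developed and the other still long.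

The answer begins with the geometry. The optimised transition state has N7-C2 measuring 2.14 Å at the transition state. The forecast of 2.40 Å for N7-C2 came out 0.26 Å too long. The other new bond appears as N8-C9 measuring 2.12 Å. The forecast of 2.05 Å for N8-C9 came out 0.07 Å too short, which counts as a hit. The closed ring has N7-C2 measuring 1.45 Å at the product end of the path and N8-C9 measuring 1.47 Å.

By bond order is meant the Wiberg bond order in the IAO basis, by charge the IAO charge, at B3LYP-D3(BJ)/def2-SVP. How far have the new bonds come? The saddle point has N7-C2 with a bond order of 0.40 at the transition state and N8-C9 with a bond order of 0.38. On average the two forming bonds stand at 39% of their change in bond order. The blind forecast that the transition state would be central does not hold: this is an early transition state. At the transition state, N7-C2 and N8-C9 are about equally far along, with a synchronicity of 0.99 at the transition state. The path has a single stage, and along the path N7-C2 and N8-C9 change together. Among the bonds already present, the same structure shows N7-N4 with a bond order of 1.26 at the transition state, C2-C9 with a bond order of 1.40 and N4-N8 with a bond order of 1.23. On the side of the charges, partner A has taken up 0.03 e of charge at the transition state, and partner B has given up 0.03 e of charge at the transition state.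

Now the energies: what follows is free energy (low modes after Grimme, 1 atm) at ωB97X-D/def2-TZVP on geometries from B3LYP-D3(BJ)/def2-SVP in the gas phase wherever nothing else is named, with each barrier counted from the separated molecules. The path computed for this step runs through the endo saddle point. For the frontier orbitals, the gap from the HOMO of partner A to the LUMO of partner B at B3LYP-D3(BJ)/def2-SVP, 6.2 eV, is larger than the gap from the HOMO of partner B to the LUMO of partner A at B3LYP-D3(BJ)/def2-SVP, 5.1 eV. Split into distortion and interaction, the 18.5 kcal/mol of electronic energy to distort partner A, the 11.5 kcal/mol of electronic energy to distort partner B and the electronic interaction energy of -15.7 kcal/mol between them add up to the barrier of 14.3 kcal/mol in electronic energy above the separated molecules at B3LYP-D3(BJ)/def2-SVP in the gas phase. For the step as a whole, the calculation gives a -19.8 kcal/mol reaction energy in free energy (low modes after Grimme, 1 atm) between the separate, relaxed molecules of the two sides at ωB97X-D/def2-TZVP//B3LYP-D3(BJ)/def2-SVP in the gas phase. The barrier asked for is a barrier of 36.9 kcal/mol in free energy (low modes after Grimme, 1 atm) above the separated molecules at ωB97X-D/def2-TZVP//B3LYP-D3(BJ)/def2-SVP in the gas phase. The blind forecast of 23.0 kcal/mol for the barrier in free energy (low modes after Grimme, 1 atm) above the separated molecules at ωB97X-D/def2-TZVP//B3LYP-D3(BJ)/def2-SVP in the gas phase came out 13.9 kcal/mol too low.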